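`c1cc([C@@H:5]2[CH:10]=[CH:7][CH2:11][CH:6]=[CH:1]2)ccn1>>c1cc(-[c:5]2[cH:10][cH:7][cH:11][cH:6][cH:1]2)ccn1.[H][H]`

`FC(F)[C@@H:5]1[CH:10]=[CH:7][CH2:11][CH:6]=[CH:1]1>>FC(F)[c:5]1[cH:10][cH:7][cH:11][cH:6][cH:1]1.[H][H]`

As drawn, from left to right, either reaction is a loss of dihydrogen from a cyclohexa-1,4-diene to an arene.

The one change between the two structures is the group on C5: the 4-pyridyl member carries a pyridine ring, joined through the carbon opposite its nitrogen, and the difluoromethyl member carries a carbon with two fluorines and one hydrogen. The rest of the starting molecule is the same in both. Each is a six-membered carbon ring with two saturated carbons, C5 and C11, opposite each other. C5 holds H5 and the group, and C11 holds H11 and a second hydrogen. C5 is joined to C10 and C1, and C11 to C7 and C6, while the two ring double bonds are C10-C7 and C6-C1.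

In both reactions the H5-C5 and C11-H11 bonds break and the H5-H11 bond forms. C5-C10, C5-C1, C7-C11 and C11-C6 gain double-bond character, and C10-C7 and C6-C1 become bonds of the arene ring. The changed group sits directly on C5, one of the two carbons that give up a hydrogen, and its own bonds are drawn alike on both sides. The 4-pyridyl member gives a benzene ring bonded to the pyridine ring, the difluoromethyl member a benzene ring bearing the difluoromethyl group, and each gives dihydrogen.

The energies at both levels rest on the geometries optimised at B3LYP-D3(BJ)/def2-SVP; either member's barrier starts from the reactant at its lowest located minimum; which barrier is the lower is said only for gaps over 1.0 kcal/mol; the kind of energy and the medium stay the same throughout: electronic energy, in the gas phase.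

The 4-pyridyl member's barrier stands at 45.3 kcal/mol and the difluoromethyl member's at 47.9 kcal/mol at B3LYP-D3(BJ)/def2-SVP: the two lie 2.6 kcal/mol apart, and the 4-pyridyl member has the lower barrier.

The 4-pyridyl member comes to a barrier of 48.7 kcal/mol at ωB97M-V/def2-TZVP, the difluoromethyl member to one of 51.6 kcal/mol: the two lie 2.9 kcal/mol apart, and the 4-pyridyl member has the lower barrier.

The 4-pyridyl member's barrier moves by +3.4 kcal/mol from B3LYP-D3(BJ)/def2-SVP to ωB97M-V/def2-TZVP, the difluoromethyl member's by +3.7 kcal/mol; the gap, the difluoromethyl member's barrier less the 4-pyridyl member's, goes from +2.6 kcal/mol to +2.9 kcal/mol: a move of 0.3 kcal/mol.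

For the 107 pairs counted in this class, which 71 reactions make up, by size, the median move is 3.6 kcal/mol for a barrier and 0.2 kcal/mol for a gap, and eight gaps of ten move by 0.4 kcal/mol or less; where the gap is called at B3LYP-D3(BJ)/def2-SVP, in 45 pairs, the order holds at ωB97M-V/def2-TZVP in 40, turns in none and is too close to call in 5; the count takes in this pair too.

Should a further pair of this class come up, the gap at ωB97M-V/def2-TZVP is estimated as the gap at B3LYP-D3(BJ)/def2-SVP, plus or minus 0.4 kcal/mol in eight cases of ten; a single barrier is another matter: its median move, 3.6 kcal/mol, is at least twice the gap's, 0.2 kcal/mol; the 0.4 kcal/mol comes from the spread of the gaps' moves and says nothing of the error of either level.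

This pair's own move of the gap, 0.3 kcal/mol, lies within the 0.4 kcal/mol that covers eight cases of ten; the 4-pyridyl member has the lower barrier at B3LYP-D3(BJ)/def2-SVP and at ωB97M-V/def2-TZVP alike: the order holds.

How often such an estimate holds was counted on some computed cases of the class; for further cases it may hold less often.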